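`CC(=O)OC[C:5](=[O:8])[CH:10]=[C:6]=[O:2].[CH:4]#[CH:7]>>CC(=O)OC[c:5]1[o:8][cH:4][cH:7][c:6](=[O:2])[cH:10]1`

`Br[C:5]([CH:10]=[C:6]=[O:2])=[O:8].[CH:4]#[CH:7]>>Br[c:5]1[cH:10][c:6](=[O:2])[cH:7][cH:4][o:8]1`

The two reactions shown share their class: either one, taken from left to right as drawn, is a [4+2] cycloaddition of an alpha-oxoketene with an alkyne to a 4H-pyran-4-one.

One group separates the two reactions: C5 bears an acetoxymethyl group in the acetoxymethyl member and a bromine atom in the bromo member. On the left-hand side of each stand two molecules: the alkyne, with its carbon atoms C4 and C7, and an open-chain alpha-oxoketene in which C5 carries the carbonyl oxygen O8 and is bonded to C10, the carbon atom of the ketene unit that ends in C6 and O2. The right-hand side of each is one molecule with a six-membered ring. The ring runs through O8, C4, C7, C6, C10 and C5. Two new bonds stand there in both members: O8-C4 forms and C6-C7 forms. No link between two atoms is gone. Within the ring, O8-C5 drops to a single bond, C10-C6 drops to a single bond, C4-C7 drops to a double bond and C5-C10 rises to a double bond. The changed group sits on C5 on both sides, directly on an atom whose bonds change, and that atom stands next to O8, one end of a new bond. The acetoxymethyl group is joined to C5 through its methylene carbon, the bromine atom by its own bond.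

Both reaction energies are defined alike: the difference between the separate, relaxed molecules of the two sides, with the left-hand side subtracted; neither kind of energy has structures of its own: structures and harmonic frequencies are those of B3LYP-D3(BJ)/def2-SVP; the reaction energies compared come from the single level B3LYP-D3(BJ)/def2-SVP, for the gas phase; which member has the lower, that is the more negative, reaction energy is said only for differences above 1.0 kcal/mol; the conditions behind a free energy are an ideal gas at 1 atm for each molecule, and 298.15 K; two molecules end as one in both reactions: translation and rotation are given up for vibration, a loss of entropy that the free energy counts and the electronic energy does not.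

In electronic energy the acetoxymethyl member shows a reaction energy of -61.4 kcal/mol, the bromo member one of -51.6 kcal/mol; the two differ by 9.8 kcal/mol, with the acetoxymethyl member the lower.

In free energy, -44.1 kcal/mol is computed as the reaction energy of the acetoxymethyl member, -34.3 kcal/mol as that of the bromo member: the acetoxymethyl member is lower in reaction energy by 9.8 kcal/mol.

The bromo member's reaction energy less the acetoxymethyl member's equals the energy of an exchange on paper, in which the bromo member's reaction runs forwards and the acetoxymethyl member's backwards.

The shifts from electronic energy to free energy are +17.3 kcal/mol (the acetoxymethyl member) and +17.3 kcal/mol (the bromo member): the difference stays at +9.8 kcal/mol, the same to the tenth.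

From 229 reactions of this class 333 pairs were formed and counted: 0.5 kcal/mol is the median size of a difference's change, 18.8 kcal/mol that of a reaction energy's shift; in eight pairs out of ten the change is 1.1 kcal/mol or less; of 217 pairs with a lower member in electronic energy, that member is still the lower in free energy in 201, the other one in none, and the call is too close in 16; this pair is part of that count.

Given a further pair from this class, the difference in electronic energy is kept as the estimate in free energy, with 1.1 kcal/mol either way covering eight cases out of ten; the ranking is kept in 201 of 217 ranked pairs; single reaction energies are shifted at least twice as much, 18.8 kcal/mol against 0.5 kcal/mol in the median; whether the harmonic treatment is right in itself, these counts do not say.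

The rule holds exactly here: the difference is the same to the tenth at both settings; the ranking is the same both times: the acetoxymethyl member lies lower in electronic energy and in free energy.

How often such an estimate holds was counted on some computed cases of the class; for further cases it may hold less often.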